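The forecaster has what we have on the board before any calculation: the structures, the bonds that change, the level, the medium and what is asked. It has none of the computed numbers. The reaction as drawn is `[H]/N=[CH:5]\[O:1][CH:8](CC)[C:2](N)=O>>[H]/N=[CH:5]/[C:2](N)=O.CC[CH:8]=[O:1]`. Let us read it from left to right. C5 carries the imine nitrogen and is bound to O1. O1 sits on C8, and C8 also bears the ethyl group and the amide carbon C2. On the right of the arrow C2 sits on C5 instead, and C8 and O1 have left as the aldehyde `CC[CH:8]=[O:1]`. So C2-C5 forms, C8-C2 and O1-C5 break, and C8-O1 rises to a double bond. C5, O1, C8 and C2 are the reacting atoms, and they form a ring of four atoms at the transition state.

What should such a ring cost? The forecaster judged a four-atom cyclic transition state to be poor in overlap. It reasoned that no lone pair or ionizable group would open a stepwise ionic route. It thought C2 would be too electron-poor to move as an anion-like fragment. It also thought C5 would be only a mild electrophile. The forecaster concluded that the barrier should lie in the range of forbidden-looking migrations that fragment as they go.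

And the shape of the saddle point? The forecaster reasoned that the bond counts would be nearly balanced across the step. It expected the transition state to sit near the middle of the path. It expected C2-C5 and C8-C2 to be partly changed at similar lengths. The forecaster judged that nothing should push the structure toward either end.

Now we turn to the calculation, and to the height of the climb. Before the first energy we fix the convention: unless something else is named, an energy here is an electronic energy at ωB97M-V/def2-TZVP on geometries from B3LYP-D3(BJ)/def2-SVP in the gas phase, and a barrier is counted from the minimum at the reactant end of the path. For this step the calculation gives a barrier in electronic energy above the minimum at the reactant end of the path at ωB97M-V/def2-TZVP//B3LYP-D3(BJ)/def2-SVP in the gas phase that comes to 88.9 kcal/mol. The blind forecast of 50.0 kcal/mol for the barrier in electronic energy above the minimum at the reactant end of the path at ωB97M-V/def2-TZVP//B3LYP-D3(BJ)/def2-SVP in the gas phase lies 38.9 kcal/mol under the calculated value. Beside the barrier we write a reaction energy of 6.9 kcal/mol in electronic energy between the minima at the two ends of the path at ωB97M-V/def2-TZVP//B3LYP-D3(BJ)/def2-SVP in the gas phase.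

Now the geometry at the top of the climb. The optimised saddle point carries a single imaginary frequency of 667i cm-1. In that mode, C2-C5 makes up 44% of the stretching of the three forming and breaking bonds in the imaginary mode. C8-C2 makes up 28% of the stretching of the three forming and breaking bonds in the imaginary mode, and O1-C5 makes up 28% of the stretching of the three forming and breaking bonds in the imaginary mode.

We take the new carbon-carbon bond to begin with. The computed structures have C2-C5 measuring 1.52 Å at the product end of the path and C2-C5 measuring 1.84 Å at the transition state. The forecast of 2.05 Å for C2-C5 is 0.21 Å longer than the calculated value. We turn to the other carbon-carbon bond and find C8-C2 measuring 1.54 Å at the reactant end of the path and C8-C2 measuring 2.29 Å at the transition state. For this bond, the forecast of 2.05 Å for C8-C2 is 0.24 Å shorter than the calculated value. Side by side on the board, C2-C5 at the transition state, 1.84 Å, is shorter than C8-C2, 2.29 Å. The carbon-oxygen bond on the imine side has O1-C5 measuring 1.35 Å at the reactant end of the path and O1-C5 measuring 1.52 Å at the transition state.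

How far has each bond come? We need a second ruler, and here the charges are IAO charges and the bond orders are of Wiberg's kind, in the IAO basis, at B3LYP-D3(BJ)/def2-SVP. The two carbon-carbon bonds of the ring show a bond order of 0.54 for C2-C5 at the transition state and a bond order of 0.22 for C8-C2. The two carbon-oxygen bonds of the ring show a bond order of 0.74 for O1-C5 and a bond order of 1.22 for C8-O1. The bond order of C8-C2 at the transition state, 0.22, is smaller than that of O1-C5, 0.74. The carbon that ends up in the aldehyde carries 0.05 e on C8 at the reactant end of the path and 0.19 e on C8 at the transition state. Its oxygen has -0.33 e on O1 at the reactant end of the path and -0.34 e on O1 at the transition state.

Now we set each bond against its own full change. C2-C5 stands at 56% of its change in bond order, and C8-C2 stands at 76% of its change in bond order. For the remaining bond, O1-C5 stands at 31% of its change in bond order. C2-C5 is further along than O1-C5 at the transition state, and at the transition state, O1-C5 is less advanced than C8-C2. Along the path C8-C2 changes before O1-C5, and along the path the bonds change in one stage. The three forming and breaking bonds have made 54% of their change in bond order on average at the transition state. That leaves the position of the saddle point on the path: the blind forecast that the transition state would be central holds: the transition state is central.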